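In `CC(=O)O[C:6](=[CH2:5])[N-:1][N+:7]#[C:4]c1ccccc1>>CC(=O)O[C:6]1=[N:1][N:7]=[C:4](c2ccccc2)[CH2:5]1`, one bond has to be made, C4-C5, and none is drawn as broken. C4 carries the phenyl group, C5 is the methylene end of the vinyl unit, and the acetoxy group stands on C6. The drawing changes along the chain as well: N1-C6 rises to a double bond, C6-C5 drops to a single bond, and C4-N7, drawn triple on the left, is drawn double on the right. The product carries a five-membered ring.

As drawn, from left to right, this step is a 1,5-electrocyclisation of an N-vinyl nitrile imine.

How high is the saddle point on the way to this ring? How far does that figure move with the kind of energy quoted, and how far with the method applied to the same geometries? Where does the step end?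

What follows is electronic energy at ωB97M-V/def2-TZVP on geometries from B3LYP-D3(BJ)/def2-SVP in the gas phase wherever nothing else is named, with each barrier counted from the reactant at its lowest located minimum. For this saddle point, the calculation finds a barrier of 15.3 kcal/mol in electronic energy above the reactant at its lowest located minimum at ωB97M-V/def2-TZVP//B3LYP-D3(BJ)/def2-SVP in the gas phase.

That figure is a bare electronic energy, and the same structures can be quoted in other kinds of energy. Next in the sequence stands a barrier of 14.5 kcal/mol in electronic energy with zero-point energy above the reactant at its lowest located minimum at ωB97M-V/def2-TZVP//B3LYP-D3(BJ)/def2-SVP in the gas phase. Taken as a shift, going from electronic energy to electronic energy with zero-point energy at B3LYP-D3(BJ)/def2-SVP in the gas phase moves the barrier, counted from the reactant at its lowest located minimum, by 0.8 kcal/mol, which counts as about the same. The following kind yields a barrier of 14.1 kcal/mol in enthalpy above the reactant at its lowest located minimum at ωB97M-V/def2-TZVP//B3LYP-D3(BJ)/def2-SVP in the gas phase. Viewed the same way, going from electronic energy to enthalpy at B3LYP-D3(BJ)/def2-SVP in the gas phase lowers the barrier, counted from the reactant at its lowest located minimum, by 1.2 kcal/mol.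

The free energy of activation is the difference in Gibbs free energy between the saddle point and the reactant minimum, a quantity that takes in the thermal enthalpy and the entropy of both structures. The calculation arrives at a barrier of 14.8 kcal/mol in free energy (harmonic, 1 atm) above the reactant at its lowest located minimum at ωB97M-V/def2-TZVP//B3LYP-D3(BJ)/def2-SVP in the gas phase. As a shift, going from electronic energy to free energy (harmonic, 1 atm) at B3LYP-D3(BJ)/def2-SVP in the gas phase moves the barrier, counted from the reactant at its lowest located minimum, by 0.5 kcal/mol, which counts as about the same. A change of standard state brings a barrier of 14.8 kcal/mol in free energy (harmonic, 1 M) above the reactant at its lowest located minimum at ωB97M-V/def2-TZVP//B3LYP-D3(BJ)/def2-SVP in the gas phase.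

The treatment of the low modes is the remaining variation. It brings a barrier of 14.9 kcal/mol in free energy (low modes after Grimme, 1 atm) above the reactant at its lowest located minimum at ωB97M-V/def2-TZVP//B3LYP-D3(BJ)/def2-SVP in the gas phase. With the other standard state, the step shows a barrier of 14.9 kcal/mol in free energy (low modes after Grimme, 1 M) above the reactant at its lowest located minimum at ωB97M-V/def2-TZVP//B3LYP-D3(BJ)/def2-SVP in the gas phase. Expressed as a shift, going from electronic energy to free energy (low modes after Grimme, 1 atm) at B3LYP-D3(BJ)/def2-SVP in the gas phase moves the barrier, counted from the reactant at its lowest located minimum, by 0.4 kcal/mol, which counts as about the same.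

The method is the second thing to vary, with the geometries held fixed. With the saddle point and the minima on both sides kept as optimised at B3LYP-D3(BJ)/def2-SVP, the barrier in electronic energy above the reactant at its lowest located minimum in the gas phase comes to 19.3 kcal/mol at B3LYP-D3(BJ)/def2-SVP, 18.4 kcal/mol at M06-2X/6-31G(d), 18.6 kcal/mol at ωB97X-D/def2-SVP and 15.3 kcal/mol at ωB97M-V/def2-TZVP. Against the method that supplied those geometries, in electronic energy in the gas phase, the change from B3LYP-D3(BJ)/def2-SVP to M06-2X/6-31G(d)//B3LYP-D3(BJ)/def2-SVP moves the barrier, counted from the reactant at its lowest located minimum, by 0.9 kcal/mol, which counts as about the same. For the remaining comparison on the same basis, in electronic energy in the gas phase, the change from B3LYP-D3(BJ)/def2-SVP to ωB97X-D/def2-SVP//B3LYP-D3(BJ)/def2-SVP moves the barrier, counted from the reactant at its lowest located minimum, by 0.7 kcal/mol, which counts as about the same.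

What remains is where the step leads. The step has a reaction energy in electronic energy between the minima at the two ends of the path at ωB97M-V/def2-TZVP//B3LYP-D3(BJ)/def2-SVP in the gas phase that comes to -52.5 kcal/mol. It also has a reaction energy in electronic energy between the minima at the two ends of the path at B3LYP-D3(BJ)/def2-SVP in the gas phase that comes to -41.3 kcal/mol.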